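The reactant is `COC(=O)CC[CH2:3][N+:8]#[C-:5]`. Its reacting end is a methylene carbon, C3, and on C3 sits the nitrogen N8. N8 is triply bonded to the terminal carbon C5, and the drawing puts a formal positive charge on N8 and a formal negative charge on C5. On its other side C3 is joined to the rest of the chain: two further methylene groups lead from C3 to the carbonyl carbon of a methyl ester group. The ester group carries no label, and none of its bonds changes.

The product is `COC(=O)CC[CH2:3][C:5]#[N:8]`. The same chain and the same ester group are there, with the same two methylene groups between the ester group and C3. Now C3 carries C5, and N8 is the terminal atom of a cyano group. The formal charges are gone. Reactant and product hold the same atoms in the same number, so the whole change lies in how C3, N8 and C5 are connected: C3-C5 forms, and C3-N8 breaks. In both drawings N8 and C5 are joined to each other by a triple bond, and what differs is which of the two is attached to C3.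

The step drawn here, read from left to right, is a rearrangement of an isocyanide to a nitrile.

Two structures are now on the table, and a path joins them. How high does that path reach? Barriers are counted from the minimum at the reactant end of the path; unless something else is named they are given in electronic energy, in the gas phase, at B3LYP-D3(BJ)/def2-SVP. The calculation finds a barrier of 43.0 kcal/mol in electronic energy above the minimum at the reactant end of the path at B3LYP-D3(BJ)/def2-SVP in the gas phase. Beside it stands a barrier of 37.4 kcal/mol in electronic energy above the minimum at the reactant end of the path at ωB97M-V/def2-TZVP//B3LYP-D3(BJ)/def2-SVP in the gas phase.

With the height settled, the place of the transition state comes next. Where on the path does it lie? For the bonds that change, by bond order is meant the Wiberg bond order in the IAO basis. The transition state comes at 58% of the stretch of the path in which the bonds change. Judged by how far the bond changes have come, the transition state is central.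

How many stages does the path pass through? The path has a single stage.

What stands around C3 at the highest point of the path? The pair of distances to watch runs from C3 to each of its two neighbours in the reacting group, and each distance comes with its bond order. 58% into the stretch of the path in which the bonds change, the electronic energy at B3LYP-D3(BJ)/def2-SVP in the gas phase stands at 43.0 kcal/mol above the minimum at the reactant end of the path; C3-C5 is 1.81 Å long (bond order 0.54), C3-N8 is 1.88 Å long (0.44).

Now the timing. Do the two bonds change together or one after the other? C3-C5 reaches half of its change at 58% of the stretch of the path in which the bonds change. C3-N8 reaches half of its change at 52% of that stretch.

What do the same two bonds look like on the stretch beyond the transition state? The eye goes back to C3 and the same two neighbours. 98% into the stretch of the path in which the bonds change, the electronic energy at B3LYP-D3(BJ)/def2-SVP in the gas phase stands at 17.8 kcal/mol above the minimum at the reactant end of the path; C3-C5 is 1.55 Å long (bond order 0.97), C3-N8 is 2.26 Å long (0.06). At 98% of that stretch the path is not yet at its end: the energy there lies 37.7 kcal/mol above the minimum at the product end of the path. The step has a reaction energy of -19.9 kcal/mol in electronic energy between the minima at the two ends of the path at B3LYP-D3(BJ)/def2-SVP in the gas phase.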